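`COC[C:7](/[CH:9]=[N:3]/C)=[C:2](\C)[CH3:8]`

Groups first, straight off the drawing: N3 carries a methyl group, C9 a single hydrogen, C7 a methoxymethyl group, and C2 a second methyl group next to the methyl carbon C8, which bears H8. The step as drawn is `COC[C:7](/[CH:9]=[N:3]/C)=[C:2](\C)[CH3:8]>>COC/[C:7](=[CH:9]/[NH:3]C)[C:2](C)=[CH2:8]`. As drawn, from left to right, this step is a [1,5] sigmatropic shift of hydrogen from a methyl group, cis to the imine carbon and facing the lone pair of nitrogen, to the nitrogen of a 1-azadiene, giving a dienamine. The left side is one open-chain neutral molecule, with double bonds at C9-N3 and C2-C7 and a single bond at C7-C9. Its reacting heavy atoms form the chain N3, C9, C7, C2, C8, with H8 on the carbon at the far end from nitrogen. The right side is again one open-chain neutral molecule, the dienamine, and nothing is gained or lost between the two sides. On the right, H8-N3 is the new bond. H8-C8 breaks, and it is the one bond that is gone outright. C8 has three hydrogens on the left and two on the right, a methylene end. N3 has no hydrogen on the left and one on the right, an amine nitrogen in place of the imine nitrogen. C8-C2 rises to a double bond. C7-C9 rises to a double bond. C2-C7 drops to a single bond. C9-N3 drops to a single bond. Throughout this class one molecule becomes another; each reaction energy is the difference between the reactant and the product, each at its lowest located minimum: what the product side has, less what the reactant side has; energies, geometries and harmonic frequencies alike come from B3LYP-D3(BJ)/def2-SVP, gas phase. The correction of this step is +1.1 kcal/mol: its reaction energy is 1.6 kcal/mol in electronic energy and 2.7 kcal/mol with zero-point energy. Zero-point energy is what vibrations hold even at absolute zero; no molecule is gained or lost here, so the correction reflects stiffer or softer vibrations, not more or fewer of them. Taking every class together, over 14,077 computed steps in which one molecule becomes another, none larger than 26 non-hydrogen atoms, 0.0 kcal/mol is the median correction, and from -0.9 kcal/mol to +1.8 kcal/mol lie four in five; so a step of no known class is estimated by its electronic reaction energy unchanged, with 1.8 kcal/mol as the margin. +0.9 kcal/mol is the median correction of 71 counted steps of this one class; four in five of them lie from +0.8 kcal/mol to +1.2 kcal/mol; this step's own correction lies inside that range. The finer rule puts the reaction energy with zero-point energy of a further step of the class at its electronic reaction energy plus 0.9 kcal/mol, margin 0.3 kcal/mol (how far that range reaches from its median); what the margin covers is the correction's spread, not the error of a reaction energy. On this step the coarser rule adds nothing: 1.6 kcal/mol against 2.7 kcal/mol computed, 1.1 kcal/mol apart, inside the coarser rule's margin of 1.8 kcal/mol. The class's rule on this step: 1.6 kcal/mol plus 0.9 kcal/mol gives 2.5 kcal/mol, 0.2 kcal/mol from the computed 2.7 kcal/mol, inside the class's margin of 0.3 kcal/mol; here the class's rule comes nearer.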